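A: Take `c1(c(Cl)[c:5]c(c(c1)S(=O)(=O)N)N(C[CH:7]=[CH2:1])C(C1C(C1(C)C)(C)C)=O)S(=O)(=O)N>>CC1(C(C1(C)C)C(N1C[CH:7][CH2:1][c:5]2c1c(S(=O)(=O)N)cc(S(=O)(=O)N)c2Cl)=O)C`. C5 is the ring carbon with the open valence, and it sits between the carbon bearing chlorine and the carbon bearing the amide nitrogen. On that nitrogen hangs the allyl group, with C7 as its inner alkene carbon and C1 as its terminal methylene. The amide carbonyl carries the tetramethylcyclopropane ring, and two sulfonamide groups sit on the aryl ring.

B: Which bonds change?

A: C1-C5 forms, and C1-C7 drops to a single bond. The product as drawn has its open valence on C7. The drawing shows an attack of an aryl radical on an allyl group that makes a six-membered ring.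

B: What would one expect from the structures alone?

A: The forecaster reasoned that an aryl radical should be very reactive. It argued that trading an alkene pi bond for a carbon-carbon sigma bond should give an early transition state. It assumed that the tether would pay for some amide and allyl torsion on top of what an intermolecular addition needs. The forecaster expected the forming bond to be long in so early a transition state. It reasoned that the ring constraint should shorten that bond only slightly.

B: So what does the saddle point look like?

A: The optimised structure shows C1-C5 measuring 2.35 Å at the transition state, next to C1-C7 at 1.35 Å at the saddle. The guess of 2.36 Å for C1-C5 came out 0.01 Å too long. For comparison, the calculation places C1-C7 at 1.32 Å at the reactant end. The other side of the step shows a C1-C5 length of 1.51 Å at the path's product end and C1-C7 at 1.50 Å at the product end of the path.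

B: And the energy?

A: Counting starts at the minimum at the start of the path, in gas-phase electronic energy. Energies and coordinates were taken from OrbMol v2 (a neural network potential). The closure has a barrier that comes to 3.0 kcal/mol. For that height, the blind guess of 8.0 kcal/mol for the barrier ended up 5.0 kcal/mol too high. The path was followed from one starting conformer.

B: And the overall energy change?

A: The two sides differ by a -38.7 kcal/mol reaction energy from the first minimum to the last. The potential mimics ωB97M-V/def2-TZVPD.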